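For the step `n1n(-c2cc(F)c([c:8]c2)OC[CH:4]=[CH2:7])cc(n1)-c1nc2c(n(C)ccc2cc1)=O>>c12c(c(=O)n(C)cc2)nc(cc1)-c1cn(-c2c[c:8]3[C@H:4](COc3c(F)c2)[CH2:7])nn1`, how long is the forming bond at the saddle point, and what is the barrier?

In the reactant, C8 is a bare ring carbon that carries the unpaired electron. It stands next to the ring carbon bearing the ether oxygen. That oxygen holds a methylene group, which is joined to C4, the inner carbon of the allyl double bond, and C7 is the terminal carbon of that double bond. Fluorine sits on the other ring neighbour of the oxygen-bearing carbon, and a triazole nitrogen is attached to the ring carbon meta to C8. C4-C8 forms and C7-C4 becomes a single bond, which leaves the unpaired electron on C7 as drawn. In kind, the step is a closure of a five-membered ring by an aryl radical at an allyl group.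

The forecaster reasoned that the aryl radical is very reactive and that a strong carbon-carbon single bond replaces a weaker pi bond. The step should therefore be strongly exergonic, and the transition state should be early. The forming bond should be long there. The forecaster judged the influence of the fluorine and the triazole on the barrier to be minor. The forecaster assumed that freezing the rotations of the allyl chain would add an entropic penalty to the free energy barrier.

In the calculation the transition state shows C4-C8 measuring 2.32 Å in the transition state and a C7-C4 distance of 1.34 Å at the saddle. The guess of 2.32 Å for C4-C8 came out right to the printed digit. The optimised structures on either side have C7-C4 of length 1.32 Å at the start of the path and a C7-C4 distance of 1.48 Å at the product end. The closed ring has C4-C8 of length 1.52 Å at the product end.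

The height of the barrier comes next. Numbers mean gas-phase free energy (low modes after Grimme, 298 K, 1 atm), measured from the path's first minimum. Both geometries and energies are those of a neural network potential named OrbMol v2. For this ring closure the computation shows a barrier that comes to 2.4 kcal/mol. The blind guess of 6.0 kcal/mol for the barrier came out 3.6 kcal/mol too high. Overall this step has a -33.5 kcal/mol reaction energy from the first minimum to the last. The barrier comes from a single initial conformer. The potential approximates ωB97M-V in def2-TZVPD.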